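`O=C(NC(=O)c1cc[cH:3][c:1]([NH:2][C:6](=[O:4])[C@@H:5](Br)[CH3:8])c1)Nc1ccccn1`

Beside the moving bond sit, on the carbon side, the carbonyl oxygen O4 and the bromine-bearing carbon C5 with its methyl C8, and on the nitrogen side H2 and the benzene ring carbon C1. Further out, meta to N2, the ring carries an acylurea chain that ends in a pyridine ring. The molecule is drawn here: `O=C(NC(=O)c1cc[cH:3][c:1]([NH:2][C:6](=[O:4])[C@@H:5](Br)[CH3:8])c1)Nc1ccccn1` The moving part is C6-N2, which joins the carbonyl carbon to the nitrogen bearing the ring. What happens here is a rotation about the bond from carbon to nitrogen in an N-aryl amide. At the outset H2 stands on the side of O4, and at the finish C1 does. The origin of the coordinates and energies is a neural network potential named OrbMol v2.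

The forecaster took H2 on the side of O4 to place the aryl ring opposite the oxygen, which made the start the less favoured cis-type amide and the end the ordinary trans-type anilide, so the step had to run downhill. In the start form the ring pressed against C5 and its methyl C8, and the forecaster reasoned that this twisted the ring out of the amide plane and cost conjugation. In the end form the ring could lie almost flat, an ortho ring hydrogen could touch O4, and H2 could sit near the bromine, with the carbon-bromine bond opposing the carbonyl dipole. The barrier was traced to breaking the overlap between the nitrogen lone pair and the carbonyl, and an aryl group competing for that lone pair was judged to leave less resonance to lose than in an alkyl amide. The bromine and the acylurea substituent were each weighed as mild withdrawing influences, and the head start of the higher cis form was subtracted from the barrier out of the trans form. At the saddle point nitrogen was pictured pyramidalizing while the axis gave up its partial double bond character and stretched.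

The answer begins with the energies. Barriers count from the first minimum, in gas-phase electronic energy. The calculation returns a 12.7 kcal/mol barrier on this path. The path was followed from a single initial conformer. The forecast of 14.0 kcal/mol for the barrier ended up 1.3 kcal/mol too high. The step ends 3.7 kcal/mol below its start. The guess for end minus start, -4.0 kcal/mol, came out 0.3 kcal/mol too low. The same saddle point presents a barrier of 16.4 kcal/mol for the way back. The potential imitates ωB97M-V/def2-TZVPD.

The geometry comes next, beginning with the torsions about the axis. The torsion angle O4-C6-N2-H2 runs from about 10° at the outset to 66° at the top and to about 180° at the finish. The torsion angle O4-C6-N2-C1 runs from about 170° at the outset to -64° at the top and to about 0° at the finish. At the top H2 and C1 straddle the carbonyl plane and lean toward O4. At the outset C6-N2 is 1.37 Å, at the top 1.44 Å, at the finish 1.35 Å. For the axis at the transition state the guess, 1.44 Å, equals what was computed. The total of the bond angles around N2 is 357° at the outset, about 340° at the top and 360° at the finish. Two neighbouring bonds take part as well. A turn about N2-C1 comes with the motion, and at the outset the departure from flat about N2-C1 is about 55°, at the top about 15°, at the finish about 0°. A turn about C5-C6 comes with the motion, and the torsion angle C8-C5-C6-O4 runs from about 10° through -121° at the top to about -50°. Just one of the two ways over the top was calculated.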